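`C/[N:9]=[N+:7](\C)[N-:5]C(=O)C(F)F.CS[C:4]#[CH:6]>>CS[C:4]1=[CH:6][N:9](C)[N:7](C)[N:5]1C(=O)C(F)F`

`C/[N:9]=[N+:7](\C)[N-:5]C(=O)C(F)F.C[C:4]#[CH:6]>>C[N:9]1[N:7](C)[N:5](C(=O)C(F)F)[C:4](C)=[CH:6]1`

The two reactions drawn here belong to one class: read from left to right, each is a 1,3-dipolar cycloaddition of an azimine to an alkyne.

The single change between the two structures: the alkyne carries a methylthio group on C4 in the methylthio member and a methyl group on C4 in the methyl member. The azimine is the same molecule in both, a chain of three nitrogens, N9, N7 and N5. N9 carries a methyl group and is double-bonded to N7; N7 carries a second methyl group and the formal plus charge; N5 carries the formal minus charge and a difluoroacetyl group. In the alkyne, C6 carries a hydrogen and is triple-bonded to C4. Note for later: two bonds form in each reaction, N9-C6 and N5-C4, joining the two end nitrogens of the chain to the two alkyne carbons. No bond breaks as drawn. N9-N7 drops to a single bond, and C6-C4 drops to a double bond. The varied group stands directly on C4, an atom that gains a bond; its attached atom is sulfur in the methylthio member and carbon in the methyl member. Each product is an uncharged five-membered ring, N9, N7, N5, C4, C6 in turn, with every substituent still on its original atom.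

Every barrier below is computed at B3LYP-D3(BJ)/def2-SVP in the gas phase; two barriers that lie 1.0 kcal/mol or less apart count as too close to call; either member's barrier starts from the separated molecules; each structure is optimised at B3LYP-D3(BJ)/def2-SVP, and the harmonic frequencies are computed on it at the same level; 298.15 K and 1 atm, ideal gas, are the conditions of the free energies; at the saddle point the two molecules move as one: of two molecules' translation and rotation only one molecule's is left, and the free energy counts that loss where the electronic energy does not.

The methylthio member's barrier stands at 2.2 kcal/mol and the methyl member's at 5.5 kcal/mol in electronic energy: the methylthio member has the lower barrier, by 3.3 kcal/mol.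

In free energy the calculation gives 16.6 kcal/mol for the methylthio member and 19.2 kcal/mol for the methyl member; the gap is 2.6 kcal/mol, and the lower barrier is the methylthio member's.

Between electronic energy and free energy the two barriers move by +14.4 kcal/mol (the methylthio member) and +13.7 kcal/mol (the methyl member): the gap (the methyl member's barrier less the methylthio member's) goes from +3.3 kcal/mol to +2.6 kcal/mol and so moves by 0.7 kcal/mol.

Over 532 counted pairs, made of 359 reactions of this class, the median size of a barrier's move is 13.1 kcal/mol, that of a gap's move 0.5 kcal/mol; 1.0 kcal/mol or less is the move of eight gaps in ten; of the 355 pairs whose gap is called in electronic energy, the order in free energy is the same in 315, the reverse in 1 and too close to call in 39; the count takes in this pair too.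

Should a further pair of this class come up, take the gap in electronic energy as the estimate of the gap in free energy, usually to within 1.0 kcal/mol; a barrier by itself moves by 13.1 kcal/mol in the median, at least twice as far as a gap (0.5 kcal/mol); none of these numbers says how accurate the harmonic treatment is.

Worked on this pair: a move of 0.7 kcal/mol, within the allowance of 1.0 kcal/mol; and the order stands: the lower barrier is the methylthio member's in electronic energy and in free energy.

How often such an estimate holds was counted on some computed cases of the class; for further cases it may hold less often.

Outside that comparison, on the same geometries, the more reliable ωB97M-V/def2-TZVP gives electronic barriers of 11.3 kcal/mol for the methylthio member and 12.6 kcal/mol for the methyl member. In free energy, by the same corrections as above, they become 25.7 kcal/mol for the methylthio member and 26.3 kcal/mol for the methyl member, so there the two barriers are too close to rank.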